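`CC(C)[C:1]#[N+:8][O-:3].C/[CH:7]=[CH:9]/C`

I start with the ring. Five atoms take part: C1, N8 and O3 from one molecule, C7 and C9 from the other. I write the reaction down as `CC(C)[C:1]#[N+:8][O-:3].C/[CH:7]=[CH:9]/C>>CC(C)[C:1]1=[N:8][O:3][C@H:9](C)[C@H:7]1C`.

The three-atom partner is `CC(C)[C:1]#[N+:8][O-:3]`. C1 carries an isopropyl group and is drawn with a triple bond to N8. N8 bears a formal positive charge, O3 a formal negative one. The two-atom partner is `C/[CH:7]=[CH:9]/C`, a double bond with one methyl group on C7 and one on C9, drawn trans.

Now the product, `CC(C)[C:1]1=[N:8][O:3][C@H:9](C)[C@H:7]1C`. I trace the ring: C1, N8, O3, C9, C7, back to C1. Two bonds form. C1-C7 forms, and O3-C9 forms. C1-N8 drops to a double bond. C7-C9 drops to a single bond. The formal charges on N8 and O3 are gone in the drawn product. Good, the bookkeeping closes.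

What do I still need? Where on the path does the transition state lie? How high is the barrier? How long are the two new bonds on the way up, and how long on the way down? Do the bond changes come in one stage or in several?

Two conventions, and then I walk. For how far a bond has come, the bond orders are of Wiberg's kind, in the IAO basis. For energies, what follows is electronic energy at B3LYP-D3(BJ)/def2-SVP in the gas phase wherever nothing else is named, with each barrier counted from the complex of the two partners.

I begin on the reactant side of the top and look at the two gaps, carbon to carbon and oxygen to carbon. 26% into the stretch of the path in which the bonds change, the electronic energy at B3LYP-D3(BJ)/def2-SVP in the gas phase stands at 15.7 kcal/mol above the complex of the two partners; C1-C7 is 2.28 Å long (bond order 0.22), O3-C9 is 2.42 Å long (0.16).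

I commit to that and ask for the saddle point itself. In the calculation, the transition state lies at 32% of the stretch of the path in which the bonds change. On its character, judged by how far the bond changes have come, the transition state is early.

Next, the height. The path's own top corresponds to a 16.1 kcal/mol barrier in electronic energy above the complex of the two partners at B3LYP-D3(BJ)/def2-SVP in the gas phase. On the same geometry, the second method yields a 19.2 kcal/mol barrier in electronic energy above the complex of the two partners at ωB97M-V/def2-TZVP//B3LYP-D3(BJ)/def2-SVP in the gas phase.

Now the shape of the change. Is there a pause anywhere between the partners and the ring? The computed answer: along the path the bonds change in one stage.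

I want a marker for each new bond. For the carbon-carbon bond, C1-C7 is half changed at 45% of the stretch of the path in which the bonds change. For the oxygen-carbon bond, O3-C9 is half changed at 55% of that stretch.

One stop remains, on the product side of the top. There I look at the same two distances again, at their bond orders, and at where the energy stands against the complex. 73% into the stretch of the path in which the bonds change, the electronic energy at B3LYP-D3(BJ)/def2-SVP in the gas phase stands at 6.6 kcal/mol below the complex of the two partners; C1-C7 is 1.70 Å long (bond order 0.85), O3-C9 is 1.97 Å long (0.63).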